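What do the drawn structures show? In `[CH:9]#[N+:4][O-:3]` the carbon C9 carries one hydrogen, N4 a formal positive charge and O3 a formal negative one. In `CC(C)C(=O)[CH:8]=[CH2:1]` the methylene end C1 is joined to C8, and C8 bears the ketone group with its isopropyl group. The product `CC(C)C(=O)[C@H:8]1[O:3][N:4]=[CH:9][CH2:1]1` is a ring of five atoms with the ketone group on the carbon next to the ring oxygen. C9-C1 forms and O3-C8 forms in the same step.

How high would one put the climb from the structures alone? The forecaster reasoned that the dipole is small and unhindered. It reasoned that the ketone group lowers the empty orbital of the alkene, so that the barrier should lie somewhat below that of a plain alkene. Bending the linear dipole and giving up some conjugation of the enone were expected to cost energy.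

How far down should the product lie? The forecaster argued that two sigma bonds replace two pi bonds and that the new ring should be free of any penalty. It expected these new bonds to outweigh the conjugation given up.

A convention comes before any energy: unless something else is named, an energy here is an electronic energy at ωB97M-V/def2-TZVP on geometries from B3LYP-D3(BJ)/def2-SVP in the gas phase, and a barrier is counted from the separated molecules. For the saddle point, with its reacting atoms in a ring of five and the ketone's carbonyl group s-cis to the reacting double bond beside it, the calculation finds a 9.9 kcal/mol barrier in electronic energy above the separated molecules at ωB97M-V/def2-TZVP//B3LYP-D3(BJ)/def2-SVP in the gas phase. On this climb, the blind forecast of 12.0 kcal/mol for the barrier in electronic energy above the separated molecules at ωB97M-V/def2-TZVP//B3LYP-D3(BJ)/def2-SVP in the gas phase was 2.1 kcal/mol too high. The product side comes out with a reaction energy of -49.5 kcal/mol in electronic energy between the separate, relaxed molecules of the two sides at ωB97M-V/def2-TZVP//B3LYP-D3(BJ)/def2-SVP in the gas phase. The blind forecast of -45.0 kcal/mol for the reaction energy in electronic energy between the separate, relaxed molecules of the two sides at ωB97M-V/def2-TZVP//B3LYP-D3(BJ)/def2-SVP in the gas phase was 4.5 kcal/mol too high.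

What does the kind of energy do to the same saddle point? As the next kind, going from electronic energy to electronic energy with zero-point energy at B3LYP-D3(BJ)/def2-SVP in the gas phase raises the barrier, counted from the separated molecules, by 1.5 kcal/mol. For the enthalpy, going from electronic energy to enthalpy at B3LYP-D3(BJ)/def2-SVP in the gas phase moves the barrier, counted from the separated molecules, by 0.5 kcal/mol, which counts as about the same.

The free energy of activation is the difference in free energy between the saddle point and the chosen starting point, thermal and entropy terms included, at a stated standard state. Here the computed value is a 22.1 kcal/mol barrier in free energy (harmonic, 1 atm) above the separated molecules at ωB97M-V/def2-TZVP//B3LYP-D3(BJ)/def2-SVP in the gas phase. With the low modes treated differently the result is a 22.7 kcal/mol barrier in free energy (low modes after Grimme, 1 atm) above the separated molecules at ωB97M-V/def2-TZVP//B3LYP-D3(BJ)/def2-SVP in the gas phase. The other standard state leads to a 20.2 kcal/mol barrier in free energy (harmonic, 1 M) above the separated molecules at ωB97M-V/def2-TZVP//B3LYP-D3(BJ)/def2-SVP in the gas phase.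

What do other levels make of the same geometries? Side by side, keeping the structures of the saddle point and of the minima on both sides as B3LYP-D3(BJ)/def2-SVP gave them, the barrier in electronic energy above the separated molecules in the gas phase is 5.0 kcal/mol at B3LYP-D3(BJ)/def2-SVP, 3.4 kcal/mol at B3LYP-D3(BJ)/6-31G(d), 8.4 kcal/mol at M06-2X/6-31G(d), 5.0 kcal/mol at PBE0-D3(BJ)/def2-SVP and 9.9 kcal/mol at ωB97M-V/def2-TZVP.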